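`C/[N:7]=[C:1](\C)[O:2][c:4]1ccccc1[N+](=O)[O-]>>C[N:7]([C:1](C)=[O:2])[c:4]1ccccc1[N+](=O)[O-]`

`CCC(=O)c1cccc[c:4]1[O:2]/[C:1](C)=[N:7]/C>>CCC(=O)c1cccc[c:4]1[N:7](C)[C:1](C)=[O:2]`

One class holds both reactions shown: taken from left to right as drawn, either one is a Chapman rearrangement.

Same in the nitro member and the propanoyl member: a benzene ring with C4 among its carbons, and a unit of three atoms, O2, C1 and N7, with one methyl group on C1 and one on N7. The left-hand side of each has O2 between C4 and C1, with C1 double-bonded to N7, and N7 has no bond to the ring. The right-hand side of each is an amide on the ring: N7 stands between C4 and C1, and O2 is a terminal carbonyl oxygen on C1. So C4-N7 forms and C4-O2 breaks, in both reactions. Inside the unit, C1-N7 drops to a single bond and O2-C1 rises to a double bond.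

One group on the ring is what differs between the two. In the nitro member it is a nitro group, bonded through its nitrogen; in the propanoyl member it is a propanoyl group, bonded through its carbonyl carbon. On the left-hand side and on the right-hand side alike, that group stands on a ring carbon directly bonded to C4. It is next to an atom whose bonds change, and on none of those atoms itself. Counted along the bonds, it is two bonds from O2 on the left-hand side and two bonds from N7 on the right-hand side.

Only the kind of energy changes; level and medium stay B3LYP-D3(BJ)/def2-SVP and the gas phase; either member's reaction energy is a difference between the reactant and the product, each at its lowest located minimum: right-hand side less left-hand side; the same structures, optimised at B3LYP-D3(BJ)/def2-SVP, are used for both kinds of energy, and the harmonic frequencies come from that level; lower means further towards the negative; at 1.0 kcal/mol or less apart, two reaction energies are too close to call; in the free energies the temperature is 298.15 K and each molecule is an ideal gas at 1 atm.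

For the reaction energy in electronic energy the calculation returns -17.7 kcal/mol for the nitro member and -19.5 kcal/mol for the propanoyl member: the propanoyl member is lower in reaction energy by 1.8 kcal/mol.

In free energy the nitro member shows a reaction energy of -16.4 kcal/mol, the propanoyl member one of -18.3 kcal/mol; the difference comes to 1.9 kcal/mol, and the lower value belongs to the propanoyl member.

On paper, the propanoyl member's reaction forwards and the nitro member's backwards add up to an exchange, whose energy is the propanoyl member's reaction energy less the nitro member's.

On going from electronic energy to free energy the reaction energy of the nitro member shifts by +1.3 kcal/mol, the one of the propanoyl member by +1.2 kcal/mol: the difference goes from -1.8 kcal/mol to -1.9 kcal/mol, a change of 0.1 kcal/mol.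

Within the class (178 counted pairs from 132 reactions), this change of the kind of energy shifts a reaction energy by 1.0 kcal/mol and the difference within a pair by 0.5 kcal/mol, median sizes; in eight pairs out of ten the difference changes by at most 0.9 kcal/mol; of 67 pairs with a lower member in electronic energy, that member is still the lower in free energy in 55, the other one in none, and the call is too close in 12; this pair is part of that count.

On a further pair from this class, take the difference as it stands in electronic energy and use that value in free energy: eight pairs out of ten stay within 0.9 kcal/mol; in 55 of the 67 ranked pairs the lower member stays the same; for a single reaction energy the median shift is 1.0 kcal/mol, two times the difference's 0.5 kcal/mol or more; what is measured is the change of the kind of energy, not the error of the harmonic treatment.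

Held against that rule, this pair's difference changes by 0.1 kcal/mol, within the rule's 0.9 kcal/mol; in electronic energy as in free energy, the lower reaction energy belongs to the propanoyl member.

How often such an estimate holds was counted on some computed cases of the class; for further cases it may hold less often.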